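As drawn in `C[CH:3](C)[N+:2](O)(CN)[O-:1]>>C[CH:3](C)[O:1][N:2](O)CN`, the nitrogen N2 carries four substituents: the negatively charged oxygen O1, a hydroxyl group, an aminomethyl group and an isopropyl group attached through C3. The steps of one class all share one pattern of changing bonds between the same elements; in this step a carbon-oxygen bond forms and a carbon-nitrogen bond breaks; the members are steps that start from one molecule, taken from a public data set and computed anew. For the class it counts which bonds change and which of them share an atom, nothing else in the molecule; no member has more than 10 non-hydrogen atoms. The reactant is one neutral molecule with two formal charges on adjacent atoms: plus on N2, minus on O1. C3 is the central carbon of the isopropyl group; it bears two methyl groups and one hydrogen, and its remaining bond runs to N2. O1 is terminal, bonded to N2 alone. The aminomethyl group reaches N2 through its methylene carbon, and its amino nitrogen carries two hydrogens. The reacting atoms form a chain, C3 bonded to N2 and N2 bonded to O1. C3-N2 breaks and C3-O1 forms in the same step. At the saddle point C3, N2 and O1 form a ring of three atoms. The product `C[CH:3](C)[O:1][N:2](O)CN` has C3-O1 as its new bond: C3 now bears O1 in place of N2, O1 links C3 to N2, and N2 bears three substituents, O1, the hydroxyl group and the aminomethyl group. Neither formal charge of the reactant remains in the product. Measured from the minimum at the reactant end of the path, the two barriers share one level, B3LYP-D3(BJ)/def2-SVP, which also gave geometries and harmonic frequencies; the gas counts as ideal, 1 atm, 298.15 K; in this class one molecule passes through the saddle point. From electronic to Gibbs free energy a barrier adds three changes: zero-point energy, thermal enthalpy, and entropy times minus the temperature. This step has an electronic barrier of 61.5 kcal/mol; in free energy it stands at 58.3 kcal/mol: a correction of -3.2 kcal/mol. -0.9 kcal/mol is the entropy term by itself: translation and nearly all rotation of the single molecule carry through to the saddle point unchanged. 137 steps of the class are counted: their median correction is -2.3 kcal/mol, and four of five run from -3.4 kcal/mol to -0.6 kcal/mol; this step's correction lies inside that range. A margin of 1.7 kcal/mol around the electronic barrier less 2.3 kcal/mol took in at least four in five of these steps: keep it for a further step. What the median correction gives here, 59.2 kcal/mol, misses the computed 58.3 kcal/mol by 0.9 kcal/mol: inside the margin.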